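`C[N-:1][N+:4]#[C:7]C(F)(F)F.COC[CH:3]=[CH2:8]`

The bonds to make are C7-C8 and N1-C3, and you read them off this drawing: `C[N-:1][N+:4]#[C:7]C(F)(F)F.COC[CH:3]=[CH2:8]>>COC[C@H:3]1[N:1](C)[N:4]=[C:7](C(F)(F)F)[CH2:8]1`. As drawn, from left to right, this step is a 1,3-dipolar cycloaddition of a nitrile imine to an alkene. What has to be broken? No bond comes apart altogether: C8-C3 drops to a single bond, and the triple bond C7-N4 becomes a double bond. Now, what are the molecules? On the left you have `C[N-:1][N+:4]#[C:7]C(F)(F)F`, a chain of N1, N4 and C7. N1 carries the negative formal charge and a methyl group, N4 carries the positive formal charge, and C7 carries a trifluoromethyl group. Its partner is `[CH2:8]=[CH:3]COC`, with the double bond between C3 and C8. C8 is a methylene end with two hydrogens, and C3 has one hydrogen and a methoxymethyl group. And on the right? You get `COC[C@@H:3]1[CH2:8][C:7](C(F)(F)F)=[N:4][N:1]1C`, a neutral five-membered ring of N1, N4, C7, C8 and C3. What is new at C3? It is a stereocentre, with the configuration as drawn, bonded to N1, C8, its hydrogen and the methoxymethyl group. The comparison is of electronic energies in the gas phase; only the level of the energy changes: the geometries are those of B3LYP-D3(BJ)/def2-SVP; reaction energies are differences between the separate, relaxed molecules of the two sides. For this step the calculation gives a reaction energy of -73.3 kcal/mol at B3LYP-D3(BJ)/def2-SVP and of -65.1 kcal/mol at B3LYP-D3(BJ)/def2-TZVP: a shift of +8.2 kcal/mol. In this class, with 323 steps counted, shifts run from +5.8 kcal/mol to +9.1 kcal/mol in eight cases of ten, with a median of +6.8 kcal/mol; this step, one of those counted, lies inside that span. For a further step of this class, add 6.8 kcal/mol to its reaction energy at B3LYP-D3(BJ)/def2-SVP to estimate the one at B3LYP-D3(BJ)/def2-TZVP, allowing 2.3 kcal/mol, that span's farthest reach from its median; such a margin covers the move from one level to the other and says nothing of the error left at the second. Worked on this step, -73.3 kcal/mol plus 6.8 kcal/mol makes -66.5 kcal/mol; the value computed at B3LYP-D3(BJ)/def2-TZVP is -65.1 kcal/mol; 1.4 kcal/mol apart, inside the margin. With the geometries unchanged, a better level, ωB97M-V/def2-TZVP, gives this step a reaction energy of -76.8 kcal/mol.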